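Two bonds have to be made in `CC(C)(C)/[CH:1]=[N+:6](/C)[O-:4].[CH:7]#[CH:8]>>CC(C)(C)[C@H:1]1[N:6](C)[O:4][CH:8]=[CH:7]1`: C1-C7 and O4-C8. Of the bonds already there, C1-N6 drops to a single bond and C7-C8 drops to a double bond, and neither is lost outright. The step drawn here, read from left to right, is a 1,3-dipolar cycloaddition of a nitrone to an alkyne. C1 carries the tert-butyl group and N6 the methyl group; N6 bears the formal positive charge and O4 the formal negative charge. The product is neutral, with C1, N6, O4, C8 and C7 closed into a five-membered ring.

Where do the geometries of this step come from? The saddle point and the minima on both sides were optimised at B3LYP-D3(BJ)/def2-SVP, and at the saddle point the reacting atoms form a ring of five atoms. Every other level in this account is a single point on those geometries.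

How high is the barrier at the geometry's own level? Energies are given in electronic energy at B3LYP-D3(BJ)/def2-SVP in the gas phase and a barrier is counted from the separated molecules, unless something else is named. For this step the calculation arrives at a barrier that comes to 11.6 kcal/mol above the separated molecules, in electronic energy at B3LYP-D3(BJ)/def2-SVP in the gas phase.

What do the other levels give for this same saddle point? The first single point yields a barrier that comes to 17.2 kcal/mol above the separated molecules, in electronic energy at B3LYP/6-31G(d)//B3LYP-D3(BJ)/def2-SVP in the gas phase. Then comes a barrier that comes to 18.4 kcal/mol above the separated molecules, in electronic energy at B3LYP/def2-SVP//B3LYP-D3(BJ)/def2-SVP in the gas phase. Next in the row stands a barrier that comes to 13.9 kcal/mol above the separated molecules, in electronic energy at PBE0-D3(BJ)/def2-TZVP//B3LYP-D3(BJ)/def2-SVP in the gas phase. The single point behind it comes out as a barrier that comes to 15.8 kcal/mol above the separated molecules, in electronic energy at M06-2X/6-311+G(d,p)//B3LYP-D3(BJ)/def2-SVP in the gas phase. The row closes with a barrier that comes to 18.0 kcal/mol above the separated molecules, in electronic energy at ωB97X-D/def2-TZVP//B3LYP-D3(BJ)/def2-SVP in the gas phase.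

And what separates the two sides of the step? The row opens at the geometry's own level with a reaction energy of -51.9 kcal/mol between the separate, relaxed molecules of the two sides, in electronic energy at B3LYP-D3(BJ)/def2-SVP in the gas phase. Single points on the same minima yield a reaction energy of -48.1 kcal/mol between the separate, relaxed molecules of the two sides, in electronic energy at B3LYP/6-31G(d)//B3LYP-D3(BJ)/def2-SVP in the gas phase. Then comes a reaction energy of -45.6 kcal/mol between the separate, relaxed molecules of the two sides, in electronic energy at B3LYP/def2-SVP//B3LYP-D3(BJ)/def2-SVP in the gas phase. Next stands a reaction energy of -54.3 kcal/mol between the separate, relaxed molecules of the two sides, in electronic energy at PBE0-D3(BJ)/def2-TZVP//B3LYP-D3(BJ)/def2-SVP in the gas phase. The calculation continues with a reaction energy of -51.0 kcal/mol between the separate, relaxed molecules of the two sides, in electronic energy at M06-2X/6-311+G(d,p)//B3LYP-D3(BJ)/def2-SVP in the gas phase. The row closes on a reaction energy of -50.9 kcal/mol between the separate, relaxed molecules of the two sides, in electronic energy at ωB97X-D/def2-TZVP//B3LYP-D3(BJ)/def2-SVP in the gas phase.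

How far does each barrier lie from the one at the geometry's own level? Taking the levels in the same order, with B3LYP-D3(BJ)/def2-SVP as the reference, B3LYP/6-31G(d)//B3LYP-D3(BJ)/def2-SVP gives a barrier, counted from the separated molecules, that is 5.6 kcal/mol higher, in electronic energy in the gas phase. Then, with B3LYP-D3(BJ)/def2-SVP as the reference, PBE0-D3(BJ)/def2-TZVP//B3LYP-D3(BJ)/def2-SVP gives a barrier, counted from the separated molecules, that is 2.3 kcal/mol higher, in electronic energy in the gas phase. Next, with B3LYP-D3(BJ)/def2-SVP as the reference, M06-2X/6-311+G(d,p)//B3LYP-D3(BJ)/def2-SVP gives a barrier, counted from the separated molecules, that is 4.2 kcal/mol higher, in electronic energy in the gas phase. Lastly, with B3LYP-D3(BJ)/def2-SVP as the reference, ωB97X-D/def2-TZVP//B3LYP-D3(BJ)/def2-SVP gives a barrier, counted from the separated molecules, that is 6.4 kcal/mol higher, in electronic energy in the gas phase.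

What does the dispersion term inside the geometry's own level do to the barrier? At B3LYP-D3(BJ)/def2-SVP, in electronic energy, the D3(BJ) dispersion term lowers the barrier, counted from the separated molecules, by 6.8 kcal/mol.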